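`[CH:6]#[N+:9][NH-:1].Fc1ccc([C:3]#[CH:7])cc1`

C6-C3 and N1-C7 are the two bonds to be made, and C6-N9, N9-N1 and C3-C7 are the three existing bonds that change, in `[CH:6]#[N+:9][NH-:1].Fc1ccc([C:3]#[CH:7])cc1>>Fc1ccc(-[c:3]2[cH:6][n:9][nH:1][cH:7]2)cc1`. As drawn, from left to right, this step is a 1,3-dipolar cycloaddition of a nitrile imine to an alkyne.

What is the nitrile imine here? The molecule `[CH:6]#[N+:9][NH-:1]` is a chain of three heavy atoms in a row, with carbon at one end and nitrogen at the other. C6 carries one hydrogen and is joined to N9 by a triple bond. N9 bears the formal positive charge and is joined to N1 by a single bond. N1 carries one hydrogen and the formal negative charge. Each end of the chain has hydrogen as its one substituent.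

What is the alkyne? The molecule `[CH:7]#[C:3]c1ccc(F)cc1` has two different ends on its C3-C7 triple bond. C7 is the terminal carbon and carries one hydrogen. C3 carries a benzene ring, and that ring has fluorine at the para position.

Which atom of one molecule bonds to which atom of the other? As drawn, C6 bonds to C3, the alkyne carbon that bears the aryl ring. N1 bonds to C7, the alkyne carbon that bears hydrogen.

What do the reacting atoms form at the saddle point? There, C6, N9, N1, C7 and C3 form a ring of five atoms.

What is new in the product? The molecule `Fc1ccc(-[c:3]2[cH:6][n:9][nH:1][cH:7]2)cc1` contains a pyrazole ring, closed by the new bonds C6-C3 and N1-C7. C3 now bears the para-fluorophenyl ring, C6 and C7 each bear hydrogen, and N1 keeps its hydrogen. N9 bears no hydrogen, and the formal charges are gone.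

Geometries from B3LYP-D3(BJ)/def2-SVP; on them electronic energies in the gas phase, barriers from the separated molecules. This step's barrier reads 11.5 kcal/mol at M06-2X/def2-TZVP and 10.0 kcal/mol at ωB97M-V/def2-TZVP, a move by -1.5 kcal/mol. In its class, 103 steps computed alike, the same change comes to -1.5 kcal/mol in the median and to between -2.1 kcal/mol and -1.1 kcal/mol in eight of ten: this step lies inside that span. A next step of this class computed alike: its barrier at M06-2X/def2-TZVP plus the class's median, give or take 0.6 kcal/mol, is what to expect at ωB97M-V/def2-TZVP: it held in eight of ten or more of these steps. On this step itself 11.5 kcal/mol with the median added gives 10.0 kcal/mol, 0.0 kcal/mol from the 10.0 kcal/mol at ωB97M-V/def2-TZVP: within that allowance; without the median added the miss is 1.5 kcal/mol; this step is itself among the 103 steps counted.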